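Begin at the reactant end of the path, where every bond is still as drawn: `COc1cccc([C:3](=[O:7])[CH:6]=[C:4]=[O:10])c1.[CH:8]#[CH:1]>>COc1cccc(-[c:3]2[o:7][cH:8][cH:1][c:4](=[O:10])[cH:6]2)c1`. The step drawn here, read from left to right, is a [4+2] cycloaddition of an alpha-oxoketene with an alkyne to a 4H-pyran-4-one.

Notes to self, reading the two molecules atom by atom. One molecule, `COc1cccc([C:3](=[O:7])[CH:6]=[C:4]=[O:10])c1`, is the alpha-oxoketene. Its reacting atoms make a chain of five: O7 is double-bonded to C3, C3 is single-bonded to C6, C6 is double-bonded to C4, and C4 is double-bonded to O10. The other molecule, `[CH:8]#[CH:1]`, is the alkyne, with C8 and C1 joined by a triple bond. Each of those two carbons carries one hydrogen and nothing else, so the labels C8 and C1 are interchangeable as drawn.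

Now what sits on the reacting atoms. C3 bears the aryl group, a benzene ring attached through one ring carbon, with a methoxy group on the ring carbon meta to that attachment. C6 bears one hydrogen. C4 bears no group beyond C6 and O10, and O7 is a terminal oxygen. The aryl group on C3 is the single substituent beyond hydrogen anywhere in the reacting set.

Next, the bonds. Two bonds form, O7-C8 and C4-C1, and they join the two ends of the chain's heterodiene part to the two alkyne carbons: oxygen end to C8, carbon end to C1. No bond breaks as drawn; the others change order. O7-C3 drops to a single bond, C3-C6 rises to a double bond, C6-C4 drops to a single bond, and C8-C1 goes from a triple bond to a double bond.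

The product is `COc1cccc(-[c:3]2[cH:6][c:4](=[O:10])[cH:1][cH:8][o:7]2)c1`. Its ring has six atoms, running O7, C8, C1, C4, C6, C3 and back to O7. O10 stays on C4 as the ring carbonyl oxygen, the aryl group stays on C3, and C8, C1 and C6 each keep their hydrogen.

How far have O7-C8 and C4-C1 come at the saddle point, and where does this step stand among its like?

How far a bond has come means the share that it has made of its change in Wiberg bond order between the path's two ends; energies are electronic, at B3LYP-D3(BJ)/def2-SVP, in the gas phase, counted from the complex of the two partners. 20.4 kcal/mol up to the saddle point, -58.8 kcal/mol from end to end of the path. At the saddle point O7-C8 measures 2.17 Å (bond order 0.20) and C4-C1 measures 2.09 Å (bond order 0.32). At the saddle point the two forming bonds have come 23% of their way on the mean; its class, 244 steps computed alike, has a median of 24%, with eight of ten from 15% to 27%: this step lies inside that span. Up to a reaction energy of -58.4 kcal/mol, their median, these steps make up the more downhill half, with saddle points at a median of 23%; the other half at 25%: in this class the bonds have come less far at the saddle points of the more downhill steps; this step is of the more downhill half. Three classes, computed alike and ordered by their median reaction energies, each with that median and, behind it, the median of how far the bonds have come at its saddle points: this step's own class, 244 steps: -58.4 kcal/mol, 24%; 53 steps of the kind a [2+2] cycloaddition of a ketene with an alkene to a cyclobutanone: -28.4 kcal/mol, 41%; 76 steps of the kind a 1,3-dipolar cycloaddition of nitrous oxide to an alkene: +0.9 kcal/mol, 42%. In 0 of every 100 steps of this step's class the bond that stands in O7-C8's place is further along at the saddle point than the one in C4-C1's, in 67 the other way round; in 33 the two are level or no call can be made; for this step no call can be made. Eight of ten or more of the steps of this step's class keep within 9 points of its median; allow for as much on a next step of the class; less far the more downhill that next step is. At the more reliable ωB97M-V/def2-TZVP the median reaction energy for the 1,3-dipolar cycloaddition of nitrous oxide to an alkene would be about -5 kcal/mol in place of +0.9 kcal/mol, so over half of the steps counted for it are downhill, not uphill.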